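Bonds to make and break in this step, read off `[H]/N=[C:8](/C)[CH:9](N)[C:4](C)=[O:7]>>[H]/N=[C:8](/C)[O:7]/[C:4](C)=[CH:9]/N`: C8-O7 has to form and C8-C9 has to break. By its class are meant the steps of two public data sets, computed anew, that share its pattern of bonds formed, broken and changed in order between the same elements. The reactant is an open chain of five carbons: a methyl group, C8, C9, C4 and a second methyl group. C8 is an imine carbon, with a double bond to a nitrogen that carries one hydrogen. C4 is a ketone carbon, with its double bond to O7. C9 stands between these two carbons and bears one hydrogen and an amino group. No atom on either side of the reaction carries a formal charge. The step moves C8 from C9 to O7, and both of those atoms are bonded to C4 in the reactant. C8 takes its methyl group and its imine nitrogen along, and that nitrogen keeps its hydrogen. The amino group and the hydrogen stay on C9, and the methyl group stays on C4. C4-C9 rises to a double bond and C4-O7 drops to a single bond. In the calculation, the reacting atoms C8, C9, C4 and O7 form a ring of four atoms at the saddle point. New in the product is the link through O7, which now bears C8 and C4 by single bonds: C8 has become an imidate carbon, and C4 and C9 are the two carbons of an alkene, with oxygen on one end and the amino nitrogen on the other. On geometries from B3LYP-D3(BJ)/def2-SVP throughout: electronic energies in the gas phase, with barriers from the minimum at the reactant end of the path. +0.3 kcal/mol: by so much this step's barrier moves from B3LYP/def2-SVP, 58.4 kcal/mol, to B3LYP-D3(BJ)/def2-SVP, 58.7 kcal/mol. In its class, 241 steps computed alike, the same change comes to +0.3 kcal/mol in the median and to between -0.4 kcal/mol and +0.7 kcal/mol in eight of ten: this step lies inside that span. The class's median move, +0.3 kcal/mol, is small: what counts on a next step of this class computed alike is the allowance: the barrier at B3LYP/def2-SVP with the median added came within 0.7 kcal/mol of the barrier at B3LYP-D3(BJ)/def2-SVP in eight of ten or more of these steps. For this step too the sum came within the allowance: 58.7 kcal/mol, 0.0 kcal/mol from its barrier at B3LYP-D3(BJ)/def2-SVP; taken as it is, the barrier at B3LYP/def2-SVP misses that at B3LYP-D3(BJ)/def2-SVP by 0.3 kcal/mol; this step is itself among the 241 steps counted.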